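Note to self, groups straight off the drawing: `O=[C:7]1[CH:1]=[C:2](C(F)(F)F)[C@@H:9]1c1ccncc1>>O=[C:7]=[CH:1]/[C:2](C(F)(F)F)=[CH:9]/c1ccncc1`. The trifluoromethyl group sits on C2, the pyridine ring sits on C9, and these two carbons are neighbours in the ring, with the carbonyl carbon C7 bonded to C9 on its other side.

The step drawn here, read from left to right, is an electrocyclic ring opening of a cyclobutenone to a vinylketene.

The reactant is a four-membered ring made of C7, C1, C2 and C9. C7 holds the carbonyl oxygen and is bonded to both C1 and C9. C1 carries one hydrogen and is double-bonded to C2. C2 carries no hydrogen: besides its ring bonds it holds the trifluoromethyl group. C9 is the one saturated ring carbon and the stereocentre of the molecule; it holds one hydrogen and the pyridine ring, attached through the ring carbon opposite the pyridine nitrogen.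

Four bonds change, all of them between ring atoms. C7-C9 breaks, and it is the one bond lost as drawn. C7-C1 rises to a double bond. C2-C9 rises to a double bond. C1-C2 drops to a single bond.

The product `O=[C:7]=[CH:1]/[C:2](=[CH:9]/c1ccncc1)C(F)(F)F` is an open chain. New in it are the ketene unit, with C7 doubly bonded to its oxygen and to C1, and the alkene between C2 and C9, where C2 bears the trifluoromethyl group and C9 bears its hydrogen and the pyridine ring. C9 is no longer a stereocentre.

Geometries from B3LYP-D3(BJ)/def2-SVP; on them electronic energies in the gas phase, barriers from the reactant at its lowest located minimum.

From M06-2X/def2-TZVP to ωB97M-V/def2-TZVP this step's barrier goes from 23.0 kcal/mol to 24.5 kcal/mol: by +1.5 kcal/mol.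

Eight of ten of the 578 steps of its class computed alike show a move between +0.4 kcal/mol and +1.2 kcal/mol, with a median of +0.8 kcal/mol: this step lies over the upper end of that span.

Add the class's median to a barrier at M06-2X/def2-TZVP: in eight of ten or more of these steps the sum lay within 0.4 kcal/mol of the barrier at ωB97M-V/def2-TZVP; on a next step of the class allow for as much.

This step's own sum, 23.8 kcal/mol, misses its barrier at ωB97M-V/def2-TZVP by 0.7 kcal/mol: more than the allowance.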